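The step as drawn is `C(Oc1cc(O)cc([c:4]1)-c1cc(-c2ccc(cc2)OC)[nH]n1)[CH:5]=[CH2:3]>>c1(cc(-c2cc(cc3OC[C@H:5]([CH2:3])[c:4]23)O)n[nH]1)-c1ccc(OC)cc1`. On the left, C4 is the ring carbon that bears the radical. One ring neighbour of C4 carries the oxygen of the allyl ether, and the other carries the pyrazole ring, which in turn bears the methoxyphenyl group. The same benzene ring also has a hydroxy group. In the allyl group, C5 is the inner alkene carbon, joined to the methylene group next to the ether oxygen, and C3 is the terminal alkene carbon.

What kind of step is this? As drawn, the step is an attack of an aryl radical on an allyl group that closes a five-membered ring.

Which bonds have to change? The alkene offers C4 two carbons, and the drawn product shows that the new bond goes to the inner one: C5-C4 forms and closes the ring. C3 lies outside that ring. C3-C5 drops to a single bond, and C3 is a methylene radical in the product. As drawn, no bond breaks.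

How close are C4 and C5 at the transition state? The computed structure has C5-C4 at 2.31 Å at the transition state. The finished ring has C5-C4 measuring 1.52 Å at the product end.

What of the alkene bond, the second bond that changes? The three structures give C3-C5 of length 1.32 Å in the path's first minimum, C3-C5 at 1.35 Å at the saddle and C3-C5 at 1.48 Å in the path's last minimum.

How large is the barrier, and where does the step finish? For the energies, gas-phase electronic energy is meant, counted from the path's first minimum. OrbMol v2 (a neural network potential) produced both geometries and energies. The computed step has a 2.8 kcal/mol barrier. For the step as a whole there is a reaction energy of -34.3 kcal/mol, between the minima at either end. The path began from one starting conformer. The potential imitates ωB97M-V/def2-TZVPD.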